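`C/[N:9]=[CH:3]/[C:8](C1CC1)=[CH:2]\[O:4][SiH:5](C)C>>C[N:9](/[CH:3]=[C:8](/C1CC1)[CH:2]=[O:4])[SiH:5](C)C`

`C/[N:9]=[CH:3]/[C:8](C)=[CH:2]\[O:4][SiH:5](C)C>>C[N:9](/[CH:3]=[C:8](/C)[CH:2]=[O:4])[SiH:5](C)C`

The two reactions shown share their class: either one, taken from left to right as drawn, is a 1,5-shift of a silyl group from oxygen to nitrogen.

One group separates the two structures: the cyclopropyl member carries a cyclopropyl ring on C8, and the methyl member carries a methyl group on that atom. The left-hand side of each reaction is an open chain running from N9 through C3, C8 and C2 to O4, an imine at the nitrogen end and a silyl enol ether at the oxygen end, with the dimethylsilyl group on O4. The right-hand side is the same chain with the dimethylsilyl group on N9, an aldehyde at the oxygen end and an enamine nitrogen at the other. In both members N9-Si5 is the new bond, and O4-Si5 is lost. C2-O4 rises to a double bond. C3-C8 rises to a double bond. N9-C3 drops to a single bond. C8-C2 drops to a single bond. The changed group sits on C8 on both sides, so it stands on an atom whose bonds change. On the left-hand side C8 is a carbon of the C8-C2 double bond, and on the right-hand side a carbon of the C3-C8 double bond. C8 lies two bonds from N9 and two bonds from O4.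

Both reaction energies are defined alike: the difference between the reactant and the product, each at its lowest located minimum, with the left-hand side subtracted; structures are not part of the comparison: reactants and products are the gas-phase ones in both media; lower means more negative or less positive, and a lower member is named only where the two differ by more than 1.0 kcal/mol; the four reaction energies are electronic energies, computed at B3LYP-D3(BJ)/def2-SVP.

For the reaction energy in the gas phase the calculation returns 0.1 kcal/mol for the cyclopropyl member and 0.9 kcal/mol for the methyl member: too close to call, the difference being 0.8 kcal/mol.

In a conductor-like polarizable continuum model of toluene the reaction energy of the cyclopropyl member is 0.3 kcal/mol and that of the methyl member 1.4 kcal/mol, so that the cyclopropyl member lies 1.1 kcal/mol lower.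

The methyl member's reaction energy less the cyclopropyl member's equals the energy of an exchange on paper, in which the methyl member's reaction runs forwards and the cyclopropyl member's backwards.

Putting the conductor-like model of toluene in place of the gas phase shifts the cyclopropyl member's reaction energy by +0.2 kcal/mol and the methyl member's by +0.5 kcal/mol; the difference reads +0.8 kcal/mol in the gas phase and +1.1 kcal/mol in the conductor-like model of toluene and so changes by 0.3 kcal/mol.

For this class the count runs over 32 pairs, which draw on 35 reactions: a reaction energy shifts by 0.6 kcal/mol in the median, a difference by 0.3 kcal/mol (sizes only); eight in ten differences change by 0.6 kcal/mol at most; ranking is possible in the gas phase for 20 pairs: in the conductor-like model of toluene the ranking comes out the same in 19, opposite in none, too close to call in 1; the pairs counted for the class include this pair.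

For a pair of the class that was not counted, take the difference as it stands in the gas phase and use that value in the conductor-like model of toluene: eight pairs out of ten stay within 0.6 kcal/mol; the lower member stays the lower in 19 of 20 pairs that can be ranked; for a single reaction energy the median shift is 0.6 kcal/mol: at least twice a difference's 0.3 kcal/mol; agreement between the two settings is counted; the accuracy of the continuum model is a separate matter.

For this pair the rule is off by 0.3 kcal/mol, a miss within the 0.6 kcal/mol that covers eight pairs in ten; in the gas phase no lower member can be named, while in the conductor-like model of toluene the cyclopropyl member lies lower.

How often such an estimate holds was counted on some computed cases of the class; for further cases it may hold less often.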